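The opening thought on seeing `N[NH:3]N.N[CH:9]=O>>[H][H].N[C:9](=O)[N:3](N)N` concerns the four atoms H9, H3, N3 and C9, which exchange bonds. Partner A is `N[CH:9]=O`, which bears H9 and C9, and partner B is `N[NH:3]N`, which bears N3 and H3. Bonds C9-H9 and N3-H3 break, H3-H9 forms and leaves as a molecule of dihydrogen, and N3-C9 forms as the new link between the two molecules. The reacting atoms form a ring of four atoms in the transition state. N3 stands between two amino groups, and C9 carries an amino group and a carbonyl oxygen.

The forecaster reasoned that this would be a costly step. It reasoned that two sigma bonds would have to break and two would have to form in a geometry that forced poor overlap. The forecaster argued that the two hydrogens would have to be dragged close while still partly bound to their heavy atoms. Some relief was expected as well. The forecaster thought that H9 would be mildly hydridic because the amino group on C9 would push electron density in. It thought that H3 would be mildly protic and that the two hydrogens would approach with complementary charge. The forecaster judged that N3 would be a rather good nucleophile toward C9 because of its two amino groups. The carbonyl oxygen was expected to accept the developing negative character. The forecaster concluded that the barrier would lie above those of typical bimolecular additions and below those of the worst hydrocarbon metatheses. The two hydrogens were expected to be close already at the saddle point, with the new N3-C9 bond still long. A central transition state should result, with a geometry intermediate between reactant and product.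

How high is the climb? Barriers are counted from the complex of the two partners; unless something else is named they are given in electronic energy, in the gas phase, at ωB97M-V/def2-TZVP//B3LYP-D3(BJ)/def2-SVP. On the geometries optimised at B3LYP-D3(BJ)/def2-SVP, the saddle point's and those of the minima on both sides, the barrier in electronic energy above the complex of the two partners in the gas phase comes to 65.1 kcal/mol at B3LYP-D3(BJ)/def2-SVP, 72.2 kcal/mol at M06-2X/def2-TZVP and 70.8 kcal/mol at ωB97M-V/def2-TZVP. The blind forecast of 72.0 kcal/mol for the barrier in electronic energy above the complex of the two partners at ωB97M-V/def2-TZVP//B3LYP-D3(BJ)/def2-SVP in the gas phase lies 1.2 kcal/mol over the calculated value and counts as a hit. The overall balance of the step is a reaction energy in electronic energy between the minima at the two ends of the path at ωB97M-V/def2-TZVP//B3LYP-D3(BJ)/def2-SVP in the gas phase that comes to 0.0 kcal/mol. Across this span, the path runs in one stage.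

Now the frontier orbitals of the two molecules. Partner A offers the HOMO of partner A at -7.0 eV at B3LYP-D3(BJ)/def2-SVP and the LUMO of partner A at 0.7 eV at B3LYP-D3(BJ)/def2-SVP. Partner B offers the HOMO of partner B at -6.4 eV at B3LYP-D3(BJ)/def2-SVP and the LUMO of partner B at 1.3 eV at B3LYP-D3(BJ)/def2-SVP. The gap from the HOMO of partner A to the LUMO of partner B at B3LYP-D3(BJ)/def2-SVP, 8.3 eV, is larger than the gap from the HOMO of partner B to the LUMO of partner A at B3LYP-D3(BJ)/def2-SVP, 7.1 eV.

The next question concerns the geometry of the four-atom ring, beginning with the link between the two molecules. The optimised structure has N3-C9 at 1.63 Å at the transition state; the forecast of 1.95 Å for N3-C9 is 0.32 Å longer than the calculated value. This link ends at N3-C9 at 1.41 Å at the product end of the path. Between the two hydrogens, the optimised structure has H3-H9 at 1.23 Å at the transition state. The forecast of 1.05 Å for H3-H9 is 0.18 Å shorter than the calculated value. The departing molecule ends with H3-H9 at 0.76 Å at the product end of the path. The two bonds that break begin the path with C9-H9 at 1.11 Å at the reactant end of the path and N3-H3 at 1.02 Å. They reach C9-H9 at 1.77 Å at the transition state and N3-H3 at 1.16 Å.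

Lengths are one measure of how the bonds stand, and electron counts are another. For these counts, the charges are IAO charges and the bond orders are of Wiberg's kind, in the IAO basis, at B3LYP-D3(BJ)/def2-SVP. The bond order of N3-C9 at the transition state, 0.70, is larger than that of H3-H9, 0.27. Among the bonds that break, the bond order of N3-H3 at the transition state, 0.56, is larger than that of C9-H9, 0.30. Between the two molecules, partner B has given up 0.33 e of charge at the transition state, and partner A has taken up 0.33 e of charge at the transition state.

How far has each bond come? N3-C9 stands at 66% of its change in bond order at the transition state, and C9-H9 stands at 67% of its change in bond order. N3-H3 stands at 40% of its change in bond order, and H3-H9 stands at 28% of its change in bond order. On average the four forming and breaking bonds stand at 50% of their change in bond order. The calculation assigns a synchronicity of 0.78 at the transition state. The blind forecast that the transition state would be central holds: the saddle point is central.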